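`C[B:5](C)[CH2:4]/[CH:9]=[CH:8]\c1cccc(Cl)c1`

Two methyl groups and the methylene carbon C4 sit on the boron atom B5, and an aryl ring sits on C8, at the far end of a three-carbon chain, in the reaction drawn as `C[B:5](C)[CH2:4]/[CH:9]=[CH:8]\c1cccc(Cl)c1>>C[B:5](C)[C@H:8](c1cccc(Cl)c1)[CH:9]=[CH2:4]`. The step drawn here, read from left to right, is a 1,3-borotropic shift of an allylboron compound. The reactant has an open-chain allylboron unit and no formal charge anywhere. B5 bears three carbon substituents, the two methyl groups and C4, and is three-coordinate as drawn. The chain runs from C4 through C9 to C8: C4 is joined to C9 by a single bond, and C9 is joined to C8 by a double bond. C4 carries two hydrogens, C9 carries one, and C8 carries one hydrogen along with the ring. Across the double bond the drawing places C4 and the aryl ring cis to each other. The ring is a benzene ring with a chlorine atom meta to the ring carbon that is bonded to C8. Neither the chlorine atom nor the two methyl groups belong to a bond that changes.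

Four bonds change between the labelled atoms. B5-C4 breaks and B5-C8 forms, which moves the boron atom from one end of the chain to the other. C9-C8 drops to a single bond, and C4-C9 rises to a double bond. What is new in the product is the bond from boron to C8 and a terminal double bond: C8 now bears B5, a hydrogen, the aryl ring and C9, four different groups, drawn as a stereocentre of one configuration, and C4 is now the methylene end of a vinyl group.

Counted from the reactant at its lowest located minimum: electronic energies, gas phase, geometries from B3LYP-D3(BJ)/def2-SVP throughout. At M06-2X/def2-TZVP this step's barrier is 12.4 kcal/mol, at ωB97M-V/def2-TZVP 14.1 kcal/mol: a move by +1.7 kcal/mol. The class's own record, 131 steps computed alike: a median move of +1.5 kcal/mol, eight of ten from +1.2 kcal/mol to +1.8 kcal/mol: this step lies inside that span. In eight of ten or more of these steps the class's median, added to the barrier at M06-2X/def2-TZVP, gave the barrier at ωB97M-V/def2-TZVP to within 0.3 kcal/mol: on a next step of the class computed alike allow for that much. For this step the sum is 13.9 kcal/mol and the barrier at ωB97M-V/def2-TZVP 14.1 kcal/mol: 0.2 kcal/mol apart, within the allowance; with nothing added the two barriers lie 1.7 kcal/mol apart; this step is one of the 131 steps counted.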